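In `COC(=O)[C:2]1=[CH:1][C@H:5]2CC[C@@H:9]1[C:8]2=[O:6]>>COC(=O)[C:2]1=[CH:9]CC[CH:5]=[CH:1]1.[C-:8]#[O+:6]` the left-hand compound carries its ester group on C2, and C2 is one end of the ring double bond C1-C2. C1 bears a single hydrogen, and its other ring neighbour is the bridgehead C5. The other ring neighbour of C2 is the bridgehead C9, so the ester group sits on the carbon next to C9, while C5 lies two bonds away from C2. Each bridgehead bears one hydrogen. C5 and C9 are tied to each other three ways: through C1 and C2, through a chain of two methylene groups, and through the single carbon C8. That bridge carbon is a ketone carbon with O6 on it, and its two carbon neighbours are C5 and C9. Read as a drawing, this is a six-membered ring made of C1, C2, C9, the two methylene carbons and C5, with C8 spanning it as a one-carbon bridge.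

Now the right-hand side. C8 and O6 have left as carbon monoxide, and a six-membered ring stays behind with the ester group still on C2. To get there, C5-C8 and C9-C8 break, so one carbon gives up both of its links to the ring. The ring then rewrites its double bonds: C5-C1 rises to a double bond, C2-C9 rises to a double bond, and C1-C2 drops to a single bond. The two methylene carbons stand unchanged in the drawing. How high is the climb to push the bridge out?

No structure was relaxed in a solvent: each number there rests on single points at the gas-phase geometries and is set against the gas phase; energies are electronic, at B3LYP-D3(BJ)/def2-SVP, the barrier counted from the minimum at the reactant end of the path; 0.5 kcal/mol or less counts as about the same. The calculation puts the expulsion of carbon monoxide from this bridged ketone at a barrier of 32.0 kcal/mol in the gas phase. Acetonitrile raises the barrier by 1.8 kcal/mol in the conductor-like model and raises it by 2.9 kcal/mol in SMD. Toluene raises the barrier by 1.0 kcal/mol in the conductor-like model and raises it by 2.1 kcal/mol in SMD. Of the two solvents in the conductor-like model, acetonitrile gives the higher barrier, by 0.8 kcal/mol. The ester group stays on C2 from the left side of the drawing to the right. Charges are IAO charges. The labelled atoms are the ring carbons C1, C2, C5 and C9, the bridge carbon C8 and its oxygen O6; at them C5-C8 and C9-C8 break, C5-C1 and C2-C9 rise to double bonds, C1-C2 drops to a single bond, and C8-O6 goes from the double bond of the ketone to the triple bond of carbon monoxide. The labelled atoms bear 0.41 e less charge, whatever its sign, at the transition state than at the reactant end of the path. Of every 100 steps computed alike whose labelled atoms bear over 0.10 e less charge, signs aside, at the transition state, acetonitrile in the conductor-like model lowers the barrier in 31, leaves it about the same in 35 and raises it in 34: this step is one of the 34 with the higher barrier; in SMD acetonitrile raises this step's barrier.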